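`C[N+:8](=[CH2:3])[N-:9]C(=O)C(F)(F)F.N#Cc1cccc([C:2]#[CH:1])c1>>C[N:8]1[CH2:3][CH:1]=[C:2](c2cccc(C#N)c2)[N:9]1C(=O)C(F)(F)F`

`C[N+:8](=[CH2:3])[N-:9]C(=O)C(F)(F)F.N#CC[C:2]#[CH:1]>>C[N:8]1[CH2:3][CH:1]=[C:2](CC#N)[N:9]1C(=O)C(F)(F)F`

One class holds both reactions shown: taken from left to right as drawn, either one is a 1,3-dipolar cycloaddition of an azomethine imine to an alkyne.

One change separates the two drawings: the group on C2, a substituted benzene ring in the 3-cyanophenyl member and a short chain in the cyanomethyl member. Left-hand side, both members: the same azomethine imine, with C3 a methylene end double-bonded to N8. N8 carries a methyl group and the formal plus charge; N9 carries the formal minus charge and a trifluoroacetyl group. Its partner is a terminal alkyne, with C1 the end that bears hydrogen and C2 the carbon that bears the group.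

Right-hand side, both members: one neutral five-membered ring, running N8, C3, C1, C2, N9 and back to N8.

Bond changes, told once for both: C3-C1 forms and N9-C2 forms. C3-N8 drops to a single bond. C1-C2 goes from triple to double.

Where the group sits: on the left it is attached directly to C2, an alkyne carbon. On the right it is attached to C2 as a ring carbon, bonded to N9 and C1. So it sits on an atom whose bonds change, on both sides. In the 3-cyanophenyl member, C2 holds a carbon of the benzene ring, and the cyano group stands meta to that attachment. In the cyanomethyl member, C2 holds a methylene carbon, and that carbon holds the cyano group.

Right-hand side less left-hand side, taken between the separate, relaxed molecules of the two sides: that is either member's reaction energy; reaction energies are ranked with their signs, the more negative being the lower, and not ranked at 1.0 kcal/mol or less apart; reactants and products keep the structures optimised at B3LYP-D3(BJ)/def2-SVP, at whichever level their energy is computed; neither the kind of energy nor the medium changes: each number is an electronic reaction energy in the gas phase.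

The 3-cyanophenyl member's reaction energy at B3LYP-D3(BJ)/def2-SVP amounts to -60.1 kcal/mol, the cyanomethyl member's to -63.9 kcal/mol; the two differ by 3.8 kcal/mol, with the cyanomethyl member the lower.

The 3-cyanophenyl member has a reaction energy of -50.7 kcal/mol at B3LYP-D3(BJ)/def2-TZVP, the cyanomethyl member one of -54.5 kcal/mol; the two differ by 3.8 kcal/mol, with the cyanomethyl member the lower.

The difference, the cyanomethyl member's reaction energy less the 3-cyanophenyl member's, is what a formal exchange would cost or give: the cyanomethyl member's reaction forwards together with the 3-cyanophenyl member's backwards.

The shifts from B3LYP-D3(BJ)/def2-SVP to B3LYP-D3(BJ)/def2-TZVP are +9.4 kcal/mol (the 3-cyanophenyl member) and +9.4 kcal/mol (the cyanomethyl member); the difference is -3.8 kcal/mol both times: unchanged to the tenth.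

The count for this class covers 263 pairs built from 257 reactions: signs aside, the median is 9.1 kcal/mol for a reaction energy's shift and 0.4 kcal/mol for a difference's change, and 0.8 kcal/mol bounds the change in eight pairs out of ten; a lower member is named at B3LYP-D3(BJ)/def2-SVP in 197 pairs; at B3LYP-D3(BJ)/def2-TZVP that member stays lower in 189, gives way in none, and the call is too close in 8; this pair is one of the pairs counted for the class.

In the case of one more pair from this class, carry the difference at B3LYP-D3(BJ)/def2-SVP over unchanged; eight times out of ten the difference at B3LYP-D3(BJ)/def2-TZVP lies within 0.8 kcal/mol of that; the ranking is kept in 189 of 197 ranked pairs; single reaction energies are shifted at least twice as much, 9.1 kcal/mol against 0.4 kcal/mol in the median; the accuracy of either level is not what these counts test.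

In this pair the difference is the same to the tenth at both settings, within the rule's 0.8 kcal/mol; the cyanomethyl member stays the lower member, at B3LYP-D3(BJ)/def2-SVP and at B3LYP-D3(BJ)/def2-TZVP.

How often such an estimate holds was counted on some computed cases of the class; for further cases it may hold less often.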